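`COC(=O)[C:5]([C:3](C)=[CH2:4])=[CH2:1].FC(F)C[CH:8]=[O:9]`

I look at what sits where. The ester group is on C5 and the methyl group is on C3. C1 and C4 are the methylene ends of the diene. On the other partner, C8 is the aldehyde carbon, and its chain ends in a difluoromethyl group. I write the whole step out: `COC(=O)[C:5]([C:3](C)=[CH2:4])=[CH2:1].FC(F)C[CH:8]=[O:9]>>COC(=O)[C:5]1=[C:3](C)[CH2:4][O:9][C@@H:8](CC(F)F)[CH2:1]1`. Two bonds form, C1-C8 and C4-O9. C5-C3 rises to a double bond. C1-C5, C3-C4 and C8-O9 each drop to a single bond. The product has a six-membered ring. As drawn, from left to right, this step is a hetero-Diels-Alder reaction of a diene with a heterodienophile. I take the exo saddle point.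

What would one expect from the structures? The forecaster reasoned that the ester would make the diene a poor donor. The forecaster thought a carbonyl would be a reluctant partner without an acid catalyst. The forecaster expected a barrier above that of an ordinary all-carbon case. For the energy of the step, two pi bonds would be traded for two sigma bonds. The forecaster argued that giving up a carbonyl pi bond would pay less than giving up an alkene pi bond. The release should be smaller than in an all-carbon case.

Now I need numbers, and what follows is electronic energy at ωB97M-V/def2-TZVP on geometries from B3LYP-D3(BJ)/def2-SVP in the gas phase, with each barrier counted from the separated molecules, wherever nothing else is named. The calculation finds a barrier that comes to 23.5 kcal/mol above the separated molecules, in electronic energy at ωB97M-V/def2-TZVP//B3LYP-D3(BJ)/def2-SVP in the gas phase. The blind forecast of 27.0 kcal/mol for the barrier in electronic energy above the separated molecules at ωB97M-V/def2-TZVP//B3LYP-D3(BJ)/def2-SVP in the gas phase was 3.5 kcal/mol too high.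

I commit to that value and work through the kinds of energy. The next kind gives a barrier that comes to 25.4 kcal/mol above the separated molecules, in electronic energy with zero-point energy at ωB97M-V/def2-TZVP//B3LYP-D3(BJ)/def2-SVP in the gas phase. After that I write down a barrier that comes to 24.7 kcal/mol above the separated molecules, in enthalpy at ωB97M-V/def2-TZVP//B3LYP-D3(BJ)/def2-SVP in the gas phase. Then I reach a barrier that comes to 39.5 kcal/mol above the separated molecules, in free energy (harmonic, 1 atm) at ωB97M-V/def2-TZVP//B3LYP-D3(BJ)/def2-SVP in the gas phase.

The treatment of low modes after Grimme gives each vibration an entropy between that of a harmonic oscillator and that of a free rotor, closer to the rotor the softer the vibration, and it leaves zero-point energy and enthalpy harmonic. With that treatment I get a barrier that comes to 39.8 kcal/mol above the separated molecules, in free energy (low modes after Grimme, 1 atm) at ωB97M-V/def2-TZVP//B3LYP-D3(BJ)/def2-SVP in the gas phase. Now I change the standard state. The low-mode route gives a barrier that comes to 37.9 kcal/mol above the separated molecules, in free energy (low modes after Grimme, 1 M) at ωB97M-V/def2-TZVP//B3LYP-D3(BJ)/def2-SVP in the gas phase.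

Next I change the method and leave the structures alone. Keeping the structures of the saddle point and of the minima on both sides as B3LYP-D3(BJ)/def2-SVP gave them, the barrier in electronic energy above the separated molecules in the gas phase is 15.5 kcal/mol at B3LYP-D3(BJ)/def2-SVP, 20.9 kcal/mol at B3LYP-D3(BJ)/def2-TZVP, 22.6 kcal/mol at ωB97X-D/6-311+G(d,p), 19.7 kcal/mol at ωB97X-D/def2-SVP and 23.5 kcal/mol at ωB97M-V/def2-TZVP.

The continuum media remain. At B3LYP-D3(BJ)/def2-SVP, in electronic energy, the SMD (solvation model based on density) continuum model of toluene in place of the gas phase raises the barrier, counted from the separated molecules, by 1.1 kcal/mol. I go on to the second solvent. At B3LYP-D3(BJ)/def2-SVP, in electronic energy, the SMD (solvation model based on density) continuum model of acetonitrile in place of the gas phase raises the barrier, counted from the separated molecules, by 2.4 kcal/mol.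

I turn to where the step leads. The path closes with a reaction energy of -22.4 kcal/mol between the minima at the two ends of the path, in electronic energy at ωB97M-V/def2-TZVP//B3LYP-D3(BJ)/def2-SVP in the gas phase. The two sides give a reaction energy of -35.5 kcal/mol between the separate, relaxed molecules of the two sides, in electronic energy at ωB97M-V/def2-TZVP//B3LYP-D3(BJ)/def2-SVP in the gas phase. The blind forecast of -21.0 kcal/mol for the reaction energy in electronic energy between the separate, relaxed molecules of the two sides at ωB97M-V/def2-TZVP//B3LYP-D3(BJ)/def2-SVP in the gas phase was 14.5 kcal/mol too high.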